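`C[C@@H:5]1[N:3]=[N:7][CH2:1][CH:2]=[C:6]1Cl>>C/[CH:5]=[C:6](\Cl)[CH:2]=[CH2:1].[N:3]#[N:7]`

`C[Si](C)(C)O[C:6]1=[CH:2][CH2:1][N:7]=[N:3][C@H:5]1C>>C[Si](C)(C)O/[C:6](=[CH:5]\C)[CH:2]=[CH2:1].[N:3]#[N:7]`

Each of the two reactions drawn here, read from left to right, is a retro-Diels-Alder loss of dinitrogen from a 3,6-dihydropyridazine to a diene.

The ring is the same in the chloro member and the trimethylsiloxy member: six atoms, two of them neighbouring nitrogens joined by a double bond, with a carbon-carbon double bond across from them. Going round it, C5 carries a methyl group and one hydrogen, then come N3 and N7, then the methylene carbon C1, then C2 with one hydrogen, and then C6, which closes the ring back to C5. In both reactions C5-N3 and C1-N7 break, and no bond forms between atoms that were unbonded. C5-C6 rises to a double bond, C2-C1 rises to a double bond, C6-C2 drops to a single bond, and N7-N3 rises to a triple bond. The one change between the members is the group on C6: a chlorine atom in the chloro member, and a trimethylsiloxy group, bound through its oxygen, in the trimethylsiloxy member. C6 keeps both its ring neighbours and stands next to C5, a carbon that loses its bond to nitrogen. The products are dinitrogen and an open chain of C1, C2, C6 and C5, with the methyl group on C5 and the varied group on C6.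

At 1.0 kcal/mol or less a gap counts as too close to call; the numbers compared are electronic energies in the gas phase; the geometries come from B3LYP-D3(BJ)/def2-SVP for both levels; a barrier means, for both members, the height above the reactant at its lowest located minimum.

The chloro member comes to a barrier of 10.2 kcal/mol at M06-2X/def2-TZVP, the trimethylsiloxy member to one of 11.5 kcal/mol: the chloro member has the lower barrier, by 1.3 kcal/mol.

At ωB97M-V/def2-TZVP the barrier is 11.1 kcal/mol for the chloro member and 12.6 kcal/mol for the trimethylsiloxy member; the gap is 1.5 kcal/mol, and the lower barrier is the chloro member's.

With the change of level the chloro member's barrier moves by +0.9 kcal/mol and the trimethylsiloxy member's by +1.1 kcal/mol; with its sign, as the trimethylsiloxy member's barrier less the chloro member's, the gap reads +1.3 kcal/mol and then +1.5 kcal/mol: a move of 0.2 kcal/mol.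

Among 315 counted pairs that 253 reactions of the class form, 1.1 kcal/mol is the median size of a barrier's move and 0.2 kcal/mol that of a gap's; eight of ten gaps move by 0.3 kcal/mol or less; where the gap is called at M06-2X/def2-TZVP, in 146 pairs, the order holds at ωB97M-V/def2-TZVP in 133, turns in none and is too close to call in 13; the count takes in this pair too.

If a further pair of this class is in question, what the gap is at M06-2X/def2-TZVP serves as the estimate at ωB97M-V/def2-TZVP, and eight of ten stay within 0.3 kcal/mol of that; a barrier by itself moves by 1.1 kcal/mol in the median, at least twice as far as a gap (0.2 kcal/mol); none of these numbers says how accurate either level is.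

For this pair the gap's move is 0.2 kcal/mol: within the 0.3 kcal/mol that covers eight cases of ten; the pair's order holds: the chloro member has the lower barrier at M06-2X/def2-TZVP and at ωB97M-V/def2-TZVP.

How often such an estimate holds was counted on some computed cases of the class; for further cases it may hold less often.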